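`COC(=O)[C@@]1(SC)C[C@H:8]2[N:5]=[N:7][C@@H:3]1[CH:1]=[N:4]2`

C3 is bonded directly to the quaternary carbon, and that carbon carries the ester group and the methylthio group. C8 stands one methylene away from the same carbon and holds both N4 and N5. C3 holds N7 and C1. N5 is double-bonded to N7, and N4 is double-bonded to C1. The step as drawn is `COC(=O)[C@@]1(SC)C[C@H:8]2[N:5]=[N:7][C@@H:3]1[CH:1]=[N:4]2>>COC(=O)[C@@]1(SC)C[CH:8]=[N:4][CH:1]=[CH:3]1.[N:7]#[N:5]`. The step drawn here, read from left to right, is a retro-Diels-Alder loss of dinitrogen from the bridged adduct of an azine and an alkene or allene. What has to change? C3-N7 and N5-C8 break, N7-N5 rises to a triple bond as dinitrogen leaves, C3-C1 and C8-N4 each rise to a double bond, and C1-N4 drops to a single bond.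

What should one look for before any calculation? The forecaster reasoned that the triple bond of dinitrogen would make the loss strongly favourable. It reasoned that the new conjugation in the ring would add to the driving force. It also reasoned that the C1-N4 double bond would let the transition state begin to feel the delocalization of the forming ring and would lower the cost.

A height means something only under a stated convention: unless the sentence names something else, read every energy as electronic energy at ωB97M-V/def2-TZVP on geometries from B3LYP-D3(BJ)/def2-SVP in the gas phase and every barrier as measured from the reactant at its lowest located minimum. How high is the saddle point, then? The climb comes out as a 10.6 kcal/mol barrier above the reactant at its lowest located minimum, in electronic energy at ωB97M-V/def2-TZVP//B3LYP-D3(BJ)/def2-SVP in the gas phase. The blind forecast of 27.0 kcal/mol for the barrier in electronic energy above the reactant at its lowest located minimum at ωB97M-V/def2-TZVP//B3LYP-D3(BJ)/def2-SVP in the gas phase proved 16.4 kcal/mol too high.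

Is that the number a sceptic should quote? Vibrations come in next, and zero-point energy brings an 8.6 kcal/mol barrier above the reactant at its lowest located minimum, in electronic energy with zero-point energy at ωB97M-V/def2-TZVP//B3LYP-D3(BJ)/def2-SVP in the gas phase. Enthalpy gives an 8.9 kcal/mol barrier above the reactant at its lowest located minimum, in enthalpy at ωB97M-V/def2-TZVP//B3LYP-D3(BJ)/def2-SVP in the gas phase. The harmonic free energy gives an 8.3 kcal/mol barrier above the reactant at its lowest located minimum, in free energy (harmonic, 1 atm) at ωB97M-V/def2-TZVP//B3LYP-D3(BJ)/def2-SVP in the gas phase. What does the choice of standard state do? The answer is an 8.3 kcal/mol barrier above the reactant at its lowest located minimum, in free energy (harmonic, 1 M) at ωB97M-V/def2-TZVP//B3LYP-D3(BJ)/def2-SVP in the gas phase. The treatment of low modes after Grimme gives each vibration an entropy between that of a harmonic oscillator and that of a free rotor, closer to the rotor the softer the vibration, and it leaves zero-point energy and enthalpy harmonic. This treatment yields an 8.4 kcal/mol barrier above the reactant at its lowest located minimum, in free energy (low modes after Grimme, 1 atm) at ωB97M-V/def2-TZVP//B3LYP-D3(BJ)/def2-SVP in the gas phase. With the other standard state it yields an 8.4 kcal/mol barrier above the reactant at its lowest located minimum, in free energy (low modes after Grimme, 1 M) at ωB97M-V/def2-TZVP//B3LYP-D3(BJ)/def2-SVP in the gas phase.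

What of the method itself, with the structures kept? On the geometries optimised at B3LYP-D3(BJ)/def2-SVP, the saddle point's and those of the minima on both sides, the barrier in electronic energy above the reactant at its lowest located minimum in the gas phase comes to 7.3 kcal/mol at B3LYP-D3(BJ)/def2-SVP, 6.5 kcal/mol at B3LYP/6-31G(d), 9.7 kcal/mol at M06-2X/6-31G(d), 11.0 kcal/mol at ωB97X-D/6-311+G(d,p) and 10.6 kcal/mol at ωB97M-V/def2-TZVP. How far does each stand from the method that made the geometries? Set against B3LYP-D3(BJ)/def2-SVP, B3LYP/6-31G(d)//B3LYP-D3(BJ)/def2-SVP moves the barrier, counted from the reactant at its lowest located minimum, by 0.8 kcal/mol: the two values count as about the same; both barriers are in electronic energy in the gas phase. Then, set against B3LYP-D3(BJ)/def2-SVP, M06-2X/6-31G(d)//B3LYP-D3(BJ)/def2-SVP raises the barrier, counted from the reactant at its lowest located minimum, by 2.4 kcal/mol; both barriers are in electronic energy in the gas phase. Finally, set against B3LYP-D3(BJ)/def2-SVP, ωB97X-D/6-311+G(d,p)//B3LYP-D3(BJ)/def2-SVP raises the barrier, counted from the reactant at its lowest located minimum, by 3.7 kcal/mol; both barriers are in electronic energy in the gas phase.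

Where does the step lead? The path has a reaction energy of -37.0 kcal/mol between the minima at the two ends of the path, in electronic energy at ωB97M-V/def2-TZVP//B3LYP-D3(BJ)/def2-SVP in the gas phase. It also has a reaction energy of -35.5 kcal/mol between the minima at the two ends of the path, in electronic energy at B3LYP-D3(BJ)/def2-SVP in the gas phase. Full separation leaves a reaction energy of -35.9 kcal/mol between the separate, relaxed molecules of the two sides, in electronic energy at ωB97M-V/def2-TZVP//B3LYP-D3(BJ)/def2-SVP in the gas phase. The blind forecast of -48.0 kcal/mol for the reaction energy in electronic energy between the separate, relaxed molecules of the two sides at ωB97M-V/def2-TZVP//B3LYP-D3(BJ)/def2-SVP in the gas phase proved 12.1 kcal/mol too low.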